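"People quote several numbers for the barrier of one saddle point, so which one is the barrier of this reaction?"

Let us take the bonds first, on the reaction as drawn: `FC(F)[C:3](/[CH:7]=[CH:11]\[CH:9]=[CH2:8])=[CH:4]/[CH:2]=[CH2:6]>>FC(F)[C:3]1=[CH:7]/[CH:11]=[CH:9]\[CH2:8][CH2:6]/[CH:2]=[CH:4]\1`. C8-C6 forms, and it joins the two methylene ends of the chain, C8 and C6. Along the chain, C8-C9, C11-C7, C3-C4 and C2-C6 each drop to a single bond, and C9-C11, C7-C3 and C4-C2 each rise to a double bond. The difluoromethyl group stays on C3 throughout. The drawn product carries an eight-membered ring.

As drawn, from left to right, this step is an 8 pi electrocyclic ring closure of an octatetraene.

The barrier is counted from the lowest conformer of the tetraene; the reactant end of the computed path is a coiled form of the chain that lies above that conformer, so a height counted from that end is smaller and is not the barrier of the reaction.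

That leaves us with two open questions. How high does the saddle point stand above the tetraene? And when we pass from one kind of energy to the next, does that height move, and in which direction? Every quantity we are about to meet describes the same saddle point, so keep your eye on what each one counts.

We need a convention before any height can be named: unless something else is named, barriers are counted from the reactant at its lowest located minimum and given in electronic energy, in the gas phase, at ωB97M-V/def2-TZVP//B3LYP-D3(BJ)/def2-SVP. On that footing, the calculation places the saddle point at a 16.4 kcal/mol barrier in electronic energy above the reactant at its lowest located minimum at ωB97M-V/def2-TZVP//B3LYP-D3(BJ)/def2-SVP in the gas phase.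

The bare electronic energy leaves the vibrations of the molecule out of the count, so they come in next. With the zero-point term included, we arrive at a 17.0 kcal/mol barrier in electronic energy with zero-point energy above the reactant at its lowest located minimum at ωB97M-V/def2-TZVP//B3LYP-D3(BJ)/def2-SVP in the gas phase.

Enthalpy is the next kind of energy to consider. The enthalpy of activation is the difference in enthalpy between the transition state and the reactant, which is the electronic difference plus the zero-point and thermal corrections. For this saddle point, the computed value is a 16.1 kcal/mol barrier in enthalpy above the reactant at its lowest located minimum at ωB97M-V/def2-TZVP//B3LYP-D3(BJ)/def2-SVP in the gas phase.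

Now we can turn to free energy, where the plain harmonic treatment gives an 18.4 kcal/mol barrier in free energy (harmonic, 1 atm) above the reactant at its lowest located minimum at ωB97M-V/def2-TZVP//B3LYP-D3(BJ)/def2-SVP in the gas phase. Handling the soft vibrations differently brings us to an 18.2 kcal/mol barrier in free energy (low modes after Grimme, 1 atm) above the reactant at its lowest located minimum at ωB97M-V/def2-TZVP//B3LYP-D3(BJ)/def2-SVP in the gas phase.

One choice remains, the standard state. With the other standard state, the harmonic treatment stands at an 18.4 kcal/mol barrier in free energy (harmonic, 1 M) above the reactant at its lowest located minimum at ωB97M-V/def2-TZVP//B3LYP-D3(BJ)/def2-SVP in the gas phase. The treatment of the soft vibrations, under that same standard state, comes to an 18.2 kcal/mol barrier in free energy (low modes after Grimme, 1 M) above the reactant at its lowest located minimum at ωB97M-V/def2-TZVP//B3LYP-D3(BJ)/def2-SVP in the gas phase.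

Finally, let us look at where the step leads. The path ends at a -22.7 kcal/mol reaction energy in electronic energy between the minima at the two ends of the path at B3LYP-D3(BJ)/def2-SVP in the gas phase. The calculation also shows a -24.8 kcal/mol reaction energy in electronic energy between the minima at the two ends of the path at ωB97M-V/def2-TZVP//B3LYP-D3(BJ)/def2-SVP in the gas phase.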